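Let us put the step on the board: `Clc1ccc([C:4]#[N+:8][S-:5])cc1.CC[C:6]#[CH:7]>>CC[c:6]1[c:4](-c2ccc(Cl)cc2)[n:8][s:5][cH:7]1`. Two bonds have to be made, C4-C6 and S5-C7. Nothing is broken outright: C4-N8 and C6-C7 are triple bonds on the left and bonds of a ring on the right. The step drawn here, read from left to right, is a 1,3-dipolar cycloaddition of a nitrile sulfide to an alkyne.

Look at the left-hand side atom by atom. N8 stands between C4 and S5; it carries the formal positive charge and S5 the formal negative one. C4 carries the chlorophenyl ring. In the alkyne, C6 carries the ethyl group and C7 its hydrogen. C4 and S5 are the two ends of a three-atom chain, and C6 and C7 are the two ends of a triple bond, so each end of one partner meets an end of the other. The product on the right is a five-membered ring with sulfur and nitrogen as neighbours.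

We have the saddle point and the minima on both sides as optimised at B3LYP-D3(BJ)/def2-SVP, in gas phase. Each further level here is a single point on those structures. So we ask: what barrier does each level give, what reaction energy, and by how much does each barrier differ from the one at the geometry's own level?

What follows is electronic energy at B3LYP-D3(BJ)/def2-SVP in the gas phase wherever nothing else is named, with each barrier counted from the separated molecules. We begin with an 8.9 kcal/mol barrier in electronic energy above the separated molecules at B3LYP-D3(BJ)/def2-SVP in the gas phase. For the whole step we write beside it a reaction energy in electronic energy between the separate, relaxed molecules of the two sides at B3LYP-D3(BJ)/def2-SVP in the gas phase that comes to -77.6 kcal/mol.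

The next level differs from the starting level in its basis set alone. Its single points give an 11.2 kcal/mol barrier in electronic energy above the separated molecules at B3LYP-D3(BJ)/def2-TZVP//B3LYP-D3(BJ)/def2-SVP in the gas phase. Set against B3LYP-D3(BJ)/def2-SVP, B3LYP-D3(BJ)/def2-TZVP//B3LYP-D3(BJ)/def2-SVP raises the barrier, counted from the separated molecules, by 2.3 kcal/mol, both in electronic energy in the gas phase. The whole step now stands as a reaction energy in electronic energy between the separate, relaxed molecules of the two sides at B3LYP-D3(BJ)/def2-TZVP//B3LYP-D3(BJ)/def2-SVP in the gas phase that comes to -74.8 kcal/mol.

The third level changes functional and basis set at once. Here we write down a 13.3 kcal/mol barrier in electronic energy above the separated molecules at M06-2X/6-311+G(d,p)//B3LYP-D3(BJ)/def2-SVP in the gas phase. Set against B3LYP-D3(BJ)/def2-SVP, M06-2X/6-311+G(d,p)//B3LYP-D3(BJ)/def2-SVP raises the barrier, counted from the separated molecules, by 4.4 kcal/mol, both in electronic energy in the gas phase. For the whole step the board then carries a reaction energy in electronic energy between the separate, relaxed molecules of the two sides at M06-2X/6-311+G(d,p)//B3LYP-D3(BJ)/def2-SVP in the gas phase that comes to -77.0 kcal/mol.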